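`c1cncc([C:3]([CH:1]=[C:5]=[O:2])=[O:4])c1.FC(F)(F)[CH:9]=[O:7]>>FC(F)(F)[C@@H:9]1[O:4][C:3](c2cccnc2)=[CH:1][C:5](=[O:2])[O:7]1`

`c1cncc([C:3]([CH:1]=[C:5]=[O:2])=[O:4])c1.C[CH:9]=[O:7]>>C[C@H:9]1[O:4][C:3](c2cccnc2)=[CH:1][C:5](=[O:2])[O:7]1`

One class holds both reactions shown: taken from left to right as drawn, either one is a [4+2] cycloaddition of an alpha-oxoketene with a carbonyl compound to a 1,3-dioxin-4-one.

The trifluoromethyl member and the methyl member share one alpha-oxoketene on the left-hand side. Its C3 carries a pyridine ring and a double bond to O4, and a single bond joins C3 to C1. C1 has a double bond to C5, and C5 has a double bond to O2. Beside the alpha-oxoketene stands an aldehyde, with a double bond between C9 and O7 and a hydrogen on C9. The right-hand side of each reaction is one molecule, a six-membered ring of the atoms C9, O4, C3, C1, C5 and O7. This ring has two bonds that the left-hand side lacks, the same two in both members: O4-C9 and C5-O7. No pair of atoms bonded on the left-hand side is parted on the right-hand side. O4-C3 drops to a single bond, C1-C5 drops to a single bond, C9-O7 drops to a single bond, and C3-C1 rises to a double bond. The one group that is changed stands on C9: a trifluoromethyl group in the trifluoromethyl member, a methyl group in the methyl member. On the left-hand side it sits on the aldehyde carbon, an atom of the double bond to O7. On the right-hand side it sits on the ring carbon C9, which is bonded to both O4 and O7.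

Structures are not part of the comparison: reactants and products are those optimised at B3LYP-D3(BJ)/def2-SVP for both levels; reaction energies are ranked with their signs, the more negative being the lower, and not ranked at 1.0 kcal/mol or less apart; one definition serves both members: right-hand side less left-hand side, taken between the separate, relaxed molecules of the two sides; neither the kind of energy nor the medium changes: each number is an electronic reaction energy in the gas phase.

The trifluoromethyl member's reaction energy at B3LYP-D3(BJ)/def2-SVP amounts to -35.7 kcal/mol, the methyl member's to -34.0 kcal/mol; the trifluoromethyl member's reaction energy is the lower of the two, by 1.7 kcal/mol.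

At ωB97M-V/def2-TZVP the reaction energy of the trifluoromethyl member is -33.5 kcal/mol and that of the methyl member -32.3 kcal/mol, so that the trifluoromethyl member lies 1.2 kcal/mol lower.

Subtracting the trifluoromethyl member's reaction energy from the methyl member's gives the energy of a formal exchange: the methyl member's reaction forwards, the trifluoromethyl member's backwards.

Putting ωB97M-V/def2-TZVP in place of B3LYP-D3(BJ)/def2-SVP shifts the trifluoromethyl member's reaction energy by +2.2 kcal/mol and the methyl member's by +1.7 kcal/mol: the difference goes from +1.7 kcal/mol to +1.2 kcal/mol, a change of 0.5 kcal/mol.

In this class, where 824 pairs of 468 reactions are counted, one reaction energy shifts by 1.3 kcal/mol and a pair's difference by 0.6 kcal/mol (median sizes); in eight pairs out of ten the difference changes by 1.4 kcal/mol at most; a lower member can be named at B3LYP-D3(BJ)/def2-SVP in 551 pairs: at ωB97M-V/def2-TZVP the same member is lower in 472, the other in 1, and the call is too close in 78; this pair is part of that count.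

For one more pair from the class, take the difference at ωB97M-V/def2-TZVP to be its value at B3LYP-D3(BJ)/def2-SVP: within 1.4 kcal/mol of that value eight times out of ten; in 472 of the 551 ranked pairs the lower member stays the same; single reaction energies are shifted at least twice as much, 1.3 kcal/mol against 0.6 kcal/mol in the median; the 1.4 kcal/mol reflects how the differences scatter, not how accurate either level is.

Held against that rule, this pair's difference changes by 0.5 kcal/mol, within the rule's 1.4 kcal/mol; at B3LYP-D3(BJ)/def2-SVP as at ωB97M-V/def2-TZVP, the lower reaction energy belongs to the trifluoromethyl member.

How often such an estimate holds was counted on some computed cases of the class; for further cases it may hold less often.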